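`CC(C)(C)Oc1cccc[n:1]1.[CH2:8]1[O:2][O:9]1`

Next to the ring nitrogen of the pyridine stands a carbon that carries a tert-butoxy group through its ether oxygen; on the other side of that nitrogen stands a ring carbon with a hydrogen. The nitrogen, N1, bears no hydrogen and no charge as drawn. The reaction as drawn is `CC(C)(C)Oc1cccc[n:1]1.[CH2:8]1[O:2][O:9]1>>CC(C)(C)Oc1cccc[n+:1]1[O-:2].[CH2:8]=[O:9]`. As drawn, from left to right, this step is an oxidation of a pyridine at nitrogen to its N-oxide by a dioxirane. The pyridine `CC(C)(C)Oc1cccc[n:1]1` is a six-membered ring with one nitrogen. The partner `[CH2:8]1[O:2][O:9]1` is a three-membered ring of one methylene carbon, C8, and two oxygens, O2 and O9. O2 is the oxygen that passes over to the nitrogen. The new bond is N1-O2. O2 gives up both of its ring bonds: O2-O9 breaks and O2-C8 breaks. O9-C8 rises to a double bond. The products are `CC(C)(C)Oc1cccc[n+:1]1[O-:2]`, in which N1 bears a formal positive charge and O2, bonded to N1 alone, a formal negative charge, and formaldehyde `C=O`. Geometries from B3LYP-D3(BJ)/def2-SVP; on them electronic energies in the gas phase, barriers from the separated molecules. At B3LYP-D3(BJ)/def2-SVP this step's barrier is 10.0 kcal/mol, at ωB97M-V/def2-TZVP 22.5 kcal/mol: a move by +12.5 kcal/mol. The class's own record, 33 steps computed alike: a median move of +11.1 kcal/mol, eight of ten from +10.6 kcal/mol to +11.9 kcal/mol: this step lies over the upper end of that span. Take the barrier at B3LYP-D3(BJ)/def2-SVP of a next step computed alike and add the median of its class; the barrier at ωB97M-V/def2-TZVP should lie within 0.8 kcal/mol of that: of the steps counted, eight of ten or more bear that out. With no median added, this step's two barriers, 10.0 kcal/mol and 22.5 kcal/mol, are 12.5 kcal/mol apart; the median puts the sum at 21.1 kcal/mol, a distance of 1.4 kcal/mol: outside the allowance. The 33 steps counted do not include this step.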